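I have four bonds to account for in `Fc1ccccc1[CH2:4][OH:5].COC[CH:7]=[O:6]>>Fc1ccccc1[CH:4]=[O:5].COC[CH2:7][OH:6]`. H4-C7 and H5-O6 form. H4-C4 and O5-H5 break. I start with the left side. C4 carries the fluorinated benzene ring, O5 and H4, and O5 carries H5. In the partner, C7 is double-bonded to O6 and also carries the methoxymethyl group. So H4 has to pass from C4 to C7, and H5 has to pass from O5 to O6. C4-O5 rises to a double bond. C7-O6 drops to a single bond. On the right I now have `O=Cc1ccccc1F` and `COCCO`.

The step drawn here, read from left to right, is an uncatalysed transfer of two hydrogens from an alcohol to a carbonyl group.

The saddle point of this step and the minima on both sides were optimised at B3LYP-D3(BJ)/def2-SVP. Three things are open for me. How high is the barrier at that level? What does the reaction energy come to? And what do other levels give on those same structures?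

What follows is electronic energy at B3LYP-D3(BJ)/def2-SVP in the gas phase, with each barrier counted from the separated molecules, wherever nothing else is named. For this step the calculation has a 12.6 kcal/mol barrier in electronic energy above the separated molecules at B3LYP-D3(BJ)/def2-SVP in the gas phase. For the step as a whole I note a -7.1 kcal/mol reaction energy in electronic energy between the separate, relaxed molecules of the two sides at B3LYP-D3(BJ)/def2-SVP in the gas phase. These two numbers are my reference.

I keep every structure as it is and turn to the next level. What barrier comes out? The saddle point now carries a 21.0 kcal/mol barrier in electronic energy above the separated molecules at M06-2X/6-311+G(d,p)//B3LYP-D3(BJ)/def2-SVP in the gas phase. Across the step I write down a -6.1 kcal/mol reaction energy in electronic energy between the separate, relaxed molecules of the two sides at M06-2X/6-311+G(d,p)//B3LYP-D3(BJ)/def2-SVP in the gas phase. Now I set the barrier beside my reference. Set against B3LYP-D3(BJ)/def2-SVP, M06-2X/6-311+G(d,p)//B3LYP-D3(BJ)/def2-SVP raises the barrier, counted from the separated molecules, by 8.4 kcal/mol; both barriers are in electronic energy in the gas phase.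

One more level remains. Here the saddle point carries a 21.2 kcal/mol barrier in electronic energy above the separated molecules at ωB97X-D/def2-TZVP//B3LYP-D3(BJ)/def2-SVP in the gas phase. For the step as a whole I write down a -6.0 kcal/mol reaction energy in electronic energy between the separate, relaxed molecules of the two sides at ωB97X-D/def2-TZVP//B3LYP-D3(BJ)/def2-SVP in the gas phase. I set this barrier beside my reference too. Set against B3LYP-D3(BJ)/def2-SVP, ωB97X-D/def2-TZVP//B3LYP-D3(BJ)/def2-SVP raises the barrier, counted from the separated molecules, by 8.6 kcal/mol; both barriers are in electronic energy in the gas phase.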